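`C[C:5]#[C:8][C@@H:9](c1c(F)c(F)c(F)c(F)c1F)[O:7][S:6]C`

The propargylic carbon C9 of the reactant `C[C:5]#[C:8][C@@H:9](c1c(F)c(F)c(F)c(F)c1F)[O:7][S:6]C` carries a hydrogen, a pentafluorophenyl ring, the oxygen O7 and the alkyne carbon C8. Along the alkyne, C8 is triple-bonded to C5, and C5 bears a methyl group. O7 is bonded to the sulfur S6, whose other substituent is a methyl group. The product is `C[C:5](=[C:8]=[CH:9]c1c(F)c(F)c(F)c(F)c1F)[S@:6](C)=[O:7]`. The step drawn here, read from left to right, is a [2,3]-sigmatropic rearrangement of a propargylic sulfenate to an allenyl sulfoxide.

In the reactant, C5 and S6 are the two ends of the five-atom chain C5, C8, C9, O7, S6. C5-S6 is the new bond on the product side, and C9-O7 is gone from it. The triple bond C5-C8 of the reactant is a double bond in the product, and C8-C9 rises to a double bond, which makes C5, C8 and C9 the three carbons of an allene. C8 is its central carbon and bears no substituent. At one end of the allene, C5 carries the methyl group and S6; at the other end, C9 carries the hydrogen and the pentafluorophenyl ring, with fluorine on both ring positions next to the carbon attached to C9. O7-S6 rises to a double bond, and S6 is bonded to three groups in the product: O7, its methyl group and C5. The drawing specifies the configuration at C9 in the reactant and at S6 in the product.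

Both levels are run on one set of geometries, from B3LYP-D3(BJ)/def2-SVP; the comparison is of electronic energies in the gas phase; a reaction energy is the difference between the reactant and the product, each at its lowest located minimum. For this step the calculation gives a reaction energy of 0.8 kcal/mol at B3LYP-D3(BJ)/def2-SVP and of -11.1 kcal/mol at B3LYP-D3(BJ)/def2-TZVP, a shift of -11.9 kcal/mol; the reaction energy's sign turns between the two levels. For this class (89 counted steps), shifts run from -12.8 kcal/mol to -11.3 kcal/mol in eight cases of ten, with a median of -11.8 kcal/mol; among those counted, this step lies inside that span. Given a further step of the class, take 11.8 kcal/mol off the value at B3LYP-D3(BJ)/def2-SVP, and the result estimates its reaction energy at B3LYP-D3(BJ)/def2-TZVP, allowing 1.0 kcal/mol (how far the span above reaches from its median); that margin is on the change of level alone. On this step: 0.8 kcal/mol less 11.8 kcal/mol gives -11.0 kcal/mol, where B3LYP-D3(BJ)/def2-TZVP gives -11.1 kcal/mol; the difference, 0.1 kcal/mol, is inside the margin.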